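What does the step `C=C/[CH:9]=[N+:5](/C)[O-:7].C[C:4](C(F)(F)F)=[O:2]>>C=C[C@H:9]1[N:5](C)[O:7][C@@:4](C)(C(F)(F)F)[O:2]1` make and undo, and where does it stand in its class?

Two bonds have to be made, C9-O2 and O7-C4, while C9-N5 drops to a single bond and O2-C4 drops to a single bond. The step drawn here, read from left to right, is a 1,3-dipolar cycloaddition of a nitrone to a carbonyl group.

On the left stand two molecules. In the nitrone, C9 carries one hydrogen and a vinyl group and is joined by a double bond to N5; N5 carries a methyl group and a formal positive charge, and O7, attached to N5, carries a formal negative charge. The partner is trifluoroacetone, a ketone whose carbonyl carbon C4 bears a methyl group and a trifluoromethyl group, with O2 as its carbonyl oxygen. On the right stands one molecule with a ring of five atoms, running C9, N5, O7, C4, O2 and back to C9. N5 and O7 carry no formal charge in it. C4 has O2, O7, the methyl group and the trifluoromethyl group as its four neighbours. C9 has O2, N5, the vinyl group and its hydrogen. Both C9 and C4 are stereocentres, each with the configuration drawn in the product.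

By reaction energy is meant the difference between the separate, relaxed molecules of the two sides; the geometries come from B3LYP-D3(BJ)/def2-SVP and stay the same at both levels; electronic energies in the gas phase are used throughout. This step's reaction energy is -14.7 kcal/mol at B3LYP-D3(BJ)/def2-SVP and -6.3 kcal/mol at B3LYP-D3(BJ)/def2-TZVP: a shift of +8.4 kcal/mol. In this class, with 39 steps counted, the shift has its median at +8.1 kcal/mol; +5.9 kcal/mol to +9.1 kcal/mol holds eight of ten; this step is among those counted and lies inside that span. For a further step of this class, its reaction energy at B3LYP-D3(BJ)/def2-SVP plus 8.1 kcal/mol stands for the one at B3LYP-D3(BJ)/def2-TZVP, with a margin of 2.2 kcal/mol, as far as that span reaches from the median; the margin tells how well the one level can stand in for the other in this class, not how accurate either is. On this step: -14.7 kcal/mol plus 8.1 kcal/mol gives -6.6 kcal/mol, where B3LYP-D3(BJ)/def2-TZVP gives -6.3 kcal/mol; the difference, 0.3 kcal/mol, is inside the margin; the rule aside, 8.4 kcal/mol separates the value at B3LYP-D3(BJ)/def2-SVP from the value at B3LYP-D3(BJ)/def2-TZVP. For steps of this kind the more reliable ωB97M-V/def2-TZVP puts the reaction energy about 12 kcal/mol lower than B3LYP-D3(BJ)/def2-TZVP does, which would make it about -18 kcal/mol for this step.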